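`[CH:5]#[N+:6][CH2-:2].CC(C)OC[C:9]#[CH:8]`

The bonds to be made are C5-C8 and C2-C9, and no bond is drawn breaking outright: `[CH:5]#[N+:6][CH2-:2].CC(C)OC[C:9]#[CH:8]>>CC(C)OC[C:9]1=[CH:8][CH:5]=[N:6][CH2:2]1`. The step drawn here, read from left to right, is a 1,3-dipolar cycloaddition of a nitrile ylide to an alkyne.

The nitrile ylide `[CH:5]#[N+:6][CH2-:2]` is a chain of three heavy atoms: C5, N6 and C2. C5 carries one hydrogen and is triple-bonded to N6, which bears the formal positive charge. C2 is a methylene end with the formal negative charge. The alkyne `[CH:8]#[C:9]COC(C)C` has its triple bond between C8 and C9. C8 is the terminal carbon and carries one hydrogen. C9 carries a methylene group, and the oxygen on that methylene is joined to an isopropyl group. The two new bonds close the five-membered ring of `CC(C)OC[C:9]1=[CH:8][CH:5]=[N:6][CH2:2]1`, made up of C9, C8, C5, N6 and C2. In that ring C8-C9 is a double bond, C5 is doubly bonded to N6, and neither N6 nor C2 carries a formal charge.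

The level is B3LYP-D3(BJ)/def2-SVP throughout, and the kind of energy is electronic; the geometries are those optimised in the gas phase, and a solvent model enters by single-point energies on them; a barrier is counted from the separated molecules. The barrier of this step is 5.5 kcal/mol in the gas phase, 6.4 kcal/mol in a conductor-like polarizable continuum model of toluene, and the shift is +0.9 kcal/mol. Taking the 305 counted steps of the class together, the shifts centre on a median of +1.0 kcal/mol, with eight of ten inside +0.6 kcal/mol to +1.4 kcal/mol; this step, itself counted, lies within that span. With a further step of the class in view, add 1.0 kcal/mol to the value in the gas phase, and the result estimates that step's barrier in the conductor-like model of toluene; that estimate has a margin of 0.4 kcal/mol, the farthest that the span runs from its median; the margin takes up the spread of the shift: how near a continuum model comes to a real solvent is another matter. With this step's own numbers the rule reads 5.5 kcal/mol plus 1.0 kcal/mol, or 6.5 kcal/mol; computed in the conductor-like model of toluene, the barrier is 6.4 kcal/mol; the gap, 0.1 kcal/mol, lies inside the margin; the barrier in the gas phase, left as it is, lies 0.9 kcal/mol from the value computed in the conductor-like model of toluene.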